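Start with what the drawing can vouch for: `N#Cc1cccc([C:7]2=[C:5](Cl)[C:6](=[O:10])[C:8](=[O:1])[O:9]2)c1>>N#Cc1cccc([C:7]([C:5](Cl)=[C:6]=[O:10])=[O:9])c1.[C-:8]#[O+:1]`. As drawn, from left to right, this step is a loss of carbon monoxide from a furan-2,3-dione to an alpha-oxoketene.

What exactly sits on the reacting atoms? A five-membered ring holds four carbons and one oxygen. C7 carries the aryl group, a benzene ring with a cyano group meta to the point of attachment. C7 is also double-bonded to C5, and C5 bears the chlorine. C6 and C8 are bonded to each other, and each bears a carbonyl oxygen: O10 on C6, O1 on C8. O9 links C8 back to C7, so C8 has the ring oxygen on one side and a ketone carbon on the other.

What must change can be read off as well. O9-C8 and C8-C6 break, which sends C8 away with O1 as carbon monoxide. C5-C7 drops to a single bond, C6-C5 rises to a double bond, O9-C7 rises to a double bond and C8-O1 rises to a triple bond. That leaves C7 as an aryl ketone carbon, and C6, still bearing O10, as the central carbon of the ketene.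

The drawing stops there. It holds no timing for the two breaks, no height and no position for the transition state, and each of those has to be asked for separately.

What might one have supposed from the structures alone? The forecaster reasoned that C8-C6 would be weak because both of its carbons would already be electron-poor. It reasoned that donation from O9 into the carbonyl at C8 would strengthen O9-C8. The forecaster expected C8-C6 to lengthen first and O9-C8 to follow once C8 had become like carbon monoxide. The forecaster expected a single transition state roughly midway between reactant and product. At that point C8-C6 should be largely broken and O9-C8 should only be beginning to stretch. The descent would then run through a distinct second phase in which the carbon-oxygen bond would give way. The forecaster judged that forming so stable a diatomic would make the step feasible but not easy.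

Testing any of this needs agreed terms. Unless something else is named, an energy here is an electronic energy at B3LYP-D3(BJ)/def2-SVP in the gas phase, and a barrier is counted from the minimum at the reactant end of the path. Bond orders are Wiberg bond orders in the IAO basis.

The question for any point on the path is the same: how long are O9-C8 and C8-C6, what bond order do they have, and what energy does that arrangement cost? A point on the climb gives the first check. At 23% of the stretch of the path in which the bonds change the electronic energy at B3LYP-D3(BJ)/def2-SVP in the gas phase is 24.2 kcal/mol above the minimum at the reactant end of the path, with O9-C8 at 1.83 Å (bond order 0.50), C8-C6 at 1.73 Å (0.73).

The next place to look is the top of the climb. Where along the stretch does it lie? The transition state lies at 54% of the stretch of the path in which the bonds change. At that saddle point, at 54% of the stretch of the path in which the bonds change the electronic energy at B3LYP-D3(BJ)/def2-SVP in the gas phase is 34.1 kcal/mol above the minimum at the reactant end of the path, with O9-C8 at 2.17 Å (bond order 0.19), C8-C6 at 2.13 Å (0.31). The point at 54% of that stretch is not the path's end: its energy stands 9.4 kcal/mol above the minimum at the product end of the path. The calculation also finds a reaction energy in electronic energy between the minima at the two ends of the path at B3LYP-D3(BJ)/def2-SVP in the gas phase that comes to 24.7 kcal/mol.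

How high is the climb to the saddle point, counted from the reactant end? The climb comes out as a 34.1 kcal/mol barrier in electronic energy above the minimum at the reactant end of the path at B3LYP-D3(BJ)/def2-SVP in the gas phase. Beside it stands a 31.9 kcal/mol barrier in electronic energy above the minimum at the reactant end of the path at ωB97M-V/def2-TZVP//B3LYP-D3(BJ)/def2-SVP in the gas phase. For the height, the blind forecast of 31.0 kcal/mol for the barrier in electronic energy above the minimum at the reactant end of the path at B3LYP-D3(BJ)/def2-SVP in the gas phase was 3.1 kcal/mol too low.

Do the two bonds break together or one after the other? Each bond can be timed by the place where its change reaches the midpoint. O9-C8 is half changed at 24% of the stretch of the path in which the bonds change, and C8-C6 is half changed at 45% of that stretch. At the transition state, O9-C8 is further along than C8-C6. As to the sequence, the blind forecast that C8-C6 would change before O9-C8 along the path does not hold: along the path O9-C8 changes before C8-C6.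

How far have the changes come by the top? The forecast that the transition state would be central does not hold: judged by how far the bond changes have come, the transition state is late.

And does the path break into stages? The forecast that the path would run in two stages does not hold: the path runs in one stage. This step's reaction energy is better taken from ωB97M-V/def2-TZVP, which on the same geometries gives +17.2 kcal/mol.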